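`COC(=O)[CH:4]=[N+:6]=[N-:9].C[C:8]1=[CH:2]C1`

Notes to self on what "the barrier" means for this cycloaddition. Bonds to be made: C4-C2 forms and N9-C8 forms. Nothing is broken outright as drawn. The partners are `COC(=O)[CH:4]=[N+:6]=[N-:9]`, where C4 carries the ester group and N9 is the terminal nitrogen, and `C[C:8]1=[CH:2]C1`, where C8 carries the methyl group and C2 a hydrogen. The product is `COC(=O)[C@@H:4]1[N:6]=[N:9][C@:8]2(C)C[C@H:2]12`: a new five-membered ring fused to the three-membered ring that was already there. At the transition state the reacting atoms form a ring of five atoms, C4, N6, N9, C8 and C2.

One saddle point, then. How high does it lie, and how does the answer depend on what kind of energy is quoted, and on the level used for the energy?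

Convention before any number: unless something else is named, an energy here is an electronic energy at ωB97M-V/def2-TZVP on geometries from B3LYP-D3(BJ)/def2-SVP in the gas phase, and a barrier is counted from the separated molecules. On that footing the calculation finds a 14.1 kcal/mol barrier in electronic energy above the separated molecules at ωB97M-V/def2-TZVP//B3LYP-D3(BJ)/def2-SVP in the gas phase.

Now the kinds of energy, one after another. With vibrational corrections added, going from electronic energy to electronic energy with zero-point energy at B3LYP-D3(BJ)/def2-SVP in the gas phase raises the barrier, counted from the separated molecules, by 1.2 kcal/mol. For the thermal step, going from electronic energy to enthalpy at B3LYP-D3(BJ)/def2-SVP in the gas phase moves the barrier, counted from the separated molecules, by 0.6 kcal/mol, which counts as about the same. The computed free-energy version of the same saddle point is a 27.9 kcal/mol barrier in free energy (harmonic, 1 atm) above the separated molecules at ωB97M-V/def2-TZVP//B3LYP-D3(BJ)/def2-SVP in the gas phase.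

Reminder on the Grimme treatment: the entropy of each vibration is blended between a harmonic oscillator and a free rotor, leaning toward the rotor as the vibration gets softer, while zero-point energy and enthalpy are kept harmonic. Treated that way, the saddle point shows a 28.4 kcal/mol barrier in free energy (low modes after Grimme, 1 atm) above the separated molecules at ωB97M-V/def2-TZVP//B3LYP-D3(BJ)/def2-SVP in the gas phase. Changing the standard state leaves a 26.0 kcal/mol barrier in free energy (harmonic, 1 M) above the separated molecules at ωB97M-V/def2-TZVP//B3LYP-D3(BJ)/def2-SVP in the gas phase, and with both changes applied I get a 26.5 kcal/mol barrier in free energy (low modes after Grimme, 1 M) above the separated molecules at ωB97M-V/def2-TZVP//B3LYP-D3(BJ)/def2-SVP in the gas phase.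

Next, the level of theory, on unchanged geometries. Side by side, the barrier in electronic energy above the separated molecules in the gas phase, always with the saddle point and the minima on both sides as optimised at B3LYP-D3(BJ)/def2-SVP, comes to 9.7 kcal/mol at B3LYP-D3(BJ)/def2-SVP, 15.8 kcal/mol at M06-2X/def2-TZVP, 9.3 kcal/mol at PBE0-D3(BJ)/def2-SVP, 16.3 kcal/mol at ωB97X-D/def2-TZVP and 14.1 kcal/mol at ωB97M-V/def2-TZVP. Against the geometry's own level, in electronic energy in the gas phase, the change from B3LYP-D3(BJ)/def2-SVP to PBE0-D3(BJ)/def2-SVP//B3LYP-D3(BJ)/def2-SVP moves the barrier, counted from the separated molecules, by 0.3 kcal/mol, which counts as about the same. For the next functional, in electronic energy in the gas phase, the change from B3LYP-D3(BJ)/def2-SVP to M06-2X/def2-TZVP//B3LYP-D3(BJ)/def2-SVP raises the barrier, counted from the separated molecules, by 6.1 kcal/mol. And to finish, in electronic energy in the gas phase, the change from B3LYP-D3(BJ)/def2-SVP to ωB97X-D/def2-TZVP//B3LYP-D3(BJ)/def2-SVP raises the barrier, counted from the separated molecules, by 6.6 kcal/mol.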